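Which bonds change in `CN(C)C(=O)C[C@@:4]1([F:1])[N:3]=[N:6]1>>CN(C)C(=O)C[C:4][F:1].[N:3]#[N:6]`, and what stands on each side of the step?

C4-N3 and C4-N6 have to break, and N3-N6 has to become a triple bond from the double bond drawn in the ring. As drawn, from left to right, this step is a loss of dinitrogen from a diazirine to a carbene.

The reactant, `CN(C)C(=O)C[C:4]1([F:1])[N:3]=[N:6]1`, is built on a three-membered ring. Its ring atoms are C4, N3 and N6. Each of the two nitrogens has C4 and the other nitrogen as its neighbours and carries nothing else. Outside the ring, C4 bears F1 and a methylene carbon. That methylene carbon is joined to the carbonyl carbon of a dimethylamide group, whose nitrogen carries two methyl groups.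

The product side holds two separate molecules. The first, `CN(C)C(=O)C[C:4][F:1]`, is the carbene: C4 now has two neighbours, F1 and the methylene carbon, and the chain through the methylene carbon ends in the same dimethylamide group. The second, `[N:3]#[N:6]`, is dinitrogen, a molecule of two atoms made up of N3 and N6, with C4 bonded to neither of them.

Each reaction energy is taken between the separate, relaxed molecules of the two sides; one set of geometries, optimised at B3LYP-D3(BJ)/def2-SVP, serves both levels; the comparison is of electronic energies in the gas phase. The reaction energy of this step is 9.8 kcal/mol at M06-2X/def2-TZVP, 6.9 kcal/mol at ωB97M-V/def2-TZVP, a shift of -2.9 kcal/mol. For this class (107 counted steps), shifts run from -2.9 kcal/mol to -1.8 kcal/mol in eight cases of ten, with a median of -2.6 kcal/mol; this step is among those counted and lies at the lower end of that span. With a further step of this class in hand, take 2.6 kcal/mol off the value at M06-2X/def2-TZVP, and the result estimates that step's reaction energy at ωB97M-V/def2-TZVP, allowing 0.8 kcal/mol (how far that span reaches from its median); the margin is on the shift between the two levels alone, not on how accurate either level is. Worked on this step, 9.8 kcal/mol less 2.6 kcal/mol makes 7.2 kcal/mol; at ωB97M-V/def2-TZVP the calculation gives 6.9 kcal/mol, 0.3 kcal/mol away, inside the margin.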